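`C[C:2](=O)[O:3]/[C:7](C)=[N:6]/c1cccnc1>>C[C:2](=O)[N:6](c1cccnc1)[C:7](C)=[O:3]`

`COC/[N:6]=[C:7](\C)[O:3][C:2](C)=O>>COC[N:6]([C:7](C)=[O:3])[C:2](C)=O`

Each of the two reactions drawn here, read from left to right, is a Mumm rearrangement.

What stays the same in both reactions is the reacting core. Each starting molecule, in the 3-pyridyl member and in the methoxymethyl member, has an acetyl group on oxygen O3, with C2 as the acetyl carbon. O3 is joined to C7, and C7 carries a methyl group and a double bond to N6. In both reactions the acetyl group shifts from oxygen to nitrogen: the N6-C2 bond forms and the O3-C2 bond breaks. In the same step C7-O3 rises to a double bond and C7-N6 drops to a single bond, so C7 ends up as a carbonyl carbon. The one group that is changed stands on N6, an atom that gains a bond in the reaction. In the 3-pyridyl member that group is a six-membered pyridine ring, joined to N6 through a ring carbon with one carbon between it and the ring nitrogen. In the methoxymethyl member it is a methylene carbon carrying a methoxy group. Each product is an imide: N6 holds two acetyl groups, one built on C2 and one on C7 and O3, and it keeps its own group.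

For either member a barrier is the height above the reactant at its lowest located minimum; all barriers here are electronic energies from one level, B3LYP-D3(BJ)/def2-SVP; gaps of 1.0 kcal/mol or less are left uncalled; the energies in both media rest on the geometries optimised in the gas phase.

In the gas phase the calculation gives 17.6 kcal/mol for the 3-pyridyl member and 16.4 kcal/mol for the methoxymethyl member: the two lie 1.2 kcal/mol apart, and the methoxymethyl member has the lower barrier.

In a conductor-like polarizable continuum model of toluene one finds a barrier of 17.4 kcal/mol for the 3-pyridyl member and of 16.3 kcal/mol for the methoxymethyl member: the two lie 1.1 kcal/mol apart, and the methoxymethyl member has the lower barrier.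

Going from the gas phase to the conductor-like model of toluene, the barrier of the 3-pyridyl member moves by -0.2 kcal/mol, that of the methoxymethyl member by -0.1 kcal/mol; the gap, the methoxymethyl member's barrier less the 3-pyridyl member's, goes from -1.2 kcal/mol to -1.1 kcal/mol: a move of 0.1 kcal/mol.

With 141 pairs of 117 reactions of this class counted, the same change of medium moves a barrier by 0.3 kcal/mol in the median and a pair's gap by 0.3 kcal/mol, sizes without sign; eight of ten gaps move by 0.5 kcal/mol or less; where the gap is called in the gas phase, in 74 pairs, the order holds in the conductor-like model of toluene in 65, turns in none and is too close to call in 9; the count takes in this pair too.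

Turning to a further pair of the class, the gap in the conductor-like model of toluene is estimated as the gap in the gas phase, plus or minus 0.5 kcal/mol in eight cases of ten; the barriers themselves move no further in this class: 0.3 kcal/mol in the median against 0.3 kcal/mol; these numbers are on the change of medium alone, not on how true the continuum model is.

For this pair the gap's move is 0.1 kcal/mol: within the 0.5 kcal/mol that covers eight cases of ten; and the order stands: the lower barrier is the methoxymethyl member's in the gas phase and in the conductor-like model of toluene.

How often such an estimate holds was counted on some computed cases of the class; for further cases it may hold less often.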